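Which bonds have to be made and broken in `CCC(=O)/[CH:2]=[CH:8]/[CH:1]=[CH:4]/COC[CH:7]=[CH2:6]>>CCC(=O)[C@@H:2]1[CH2:6][C@H:7]2COC[C@@H:4]2[CH:1]=[CH:8]1`? C4-C7 forms and C2-C6 forms, and each of the two is a new carbon-carbon bond. C4-C1 drops to a single bond, C8-C2 drops to a single bond, and C7-C6 drops to a single bond. C1-C8, drawn single on the left, rises to a double bond. No bond breaks outright, and the product is an isomer of the reactant.

Where do these atoms stand in the open chain? C2, C8, C1 and C4 make up a conjugated diene. C2, at one end of it, bears the propanoyl group, so the ketone is attached directly to the diene. C4, at the other end, bears a methylene that leads through an ether oxygen and a second methylene to C7. C7 and C6 are the two carbons of the alkene, with C6 as its terminal methylene.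

What kind of reaction is this? The two ends of the diene, C2 and C4, each bond to one end of the alkene, so this is an intramolecular Diels-Alder reaction. Diene and alkene belong to one chain, and the tether between them has three atoms: methylene, oxygen, methylene.

What does the product look like? The reactant holds no ring, and the product holds two. C2, C6, C7, C4, C1 and C8 form a six-membered carbocycle whose double bond lies between C1 and C8. C4 and C7 also belong to a five-membered ring that contains the oxygen and the two methylenes, so the two rings share the bond between C4 and C7. The propanoyl group stays on C2, and the ketone carbonyl stands as drawn on both sides. C2, C4 and C7 are stereocentres in the product as drawn.

Which saddle point connects these structures? The transition state in the calculation has the trans shape, with the ketone carbonyl s-cis to the C8-C2 double bond. How high is the barrier at this one saddle point?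

Each number in a solvent rests on single points at the gas-phase geometries, in electronic energy at B3LYP-D3(BJ)/def2-SVP, and is set against the gas phase; the barrier is counted from the minimum at the reactant end of the path; up to 0.5 kcal/mol counts as about the same. The calculation finds a barrier of 16.8 kcal/mol in the gas phase for this step.

The conductor-like model lowers the barrier by 0.2 kcal/mol in acetonitrile and leaves it unchanged to the tenth of a kcal/mol in toluene: both count as about the same as in the gas phase. SMD lowers the barrier by 0.2 kcal/mol in acetonitrile and raises it by 0.3 kcal/mol in toluene: both count as about the same as in the gas phase. Which of the two continuum models is used, the conductor-like one or SMD, moves the barrier by no more than 0.5 kcal/mol for either solvent.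

By charge is meant the IAO charge. The labelled atoms are the four diene carbons C2, C8, C1 and C4 and the two alkene carbons C7 and C6, and at them C4-C7 forms, C2-C6 forms, C1-C8 rises to a double bond, and C4-C1, C8-C2 and C7-C6 each drop to a single bond. The labelled atoms bear about as much charge, whatever its sign, at the transition state as at the reactant end of the path. In every 100 steps computed alike whose labelled atoms bear about as much charge, signs aside, at the transition state, acetonitrile in the conductor-like model lowers the barrier in 46, raises it in 18 and leaves it about the same in 36: this step belongs to the 36 with about the same barrier; in SMD acetonitrile leaves this step's barrier about the same.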